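A: Start with what the forecaster had. It saw the reactant `C[C@H:4]([O:6]N)[C@:7](C)([NH2:9])O`, the product `C[C@@H](N)[C@](C)(O)ON`, and the list of bonds that change. It saw nothing of the calculation: no energy, no length, no bond order.

B: And the drawn structures say what?

A: Two neighbouring carbons, C4 and C7, swap their heteroatom substituents. C4-O6 breaks and C7-O6 forms, so the aminooxy group moves across. C7-N9 breaks and C4-N9 forms, so the amino group moves the other way. The reacting atoms C4, O6, C7 and N9 make a ring of four atoms at the transition state.

B: How did the forecaster get from there to a barrier?

A: The forecaster pictured both O6 and N9 bridging the two carbons at once. It reasoned that the migrating atoms would have to use lone pairs and existing bonds together while the carbon-carbon bond stays intact. It expected no ionic relief without a solvent. The forecaster thought that the hydroxyl and methyl groups on C7 would help that carbon tolerate some positive charge. It also reasoned that the amino group on O6 should make this oxygen a weaker donor than a plain alkoxy oxygen, which it thought would add to the cost. From all this it expected a costly step.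

B: And the geometry?

A: The forecaster expected the oxygen transfer to be close to symmetric. It reasoned that C7 should stabilise charge better than C4, so it expected O6 to sit slightly closer to C4 than to C7. The forecaster concluded that the transition state would be central, since it expected both oxygen bonds to be about equally stretched.

B: Then take the lengths. Where does the leaving bond start?

A: The optimised reactant has C4-O6 at 1.41 Å at the reactant end of the path. At the saddle point the calculation finds C4-O6 at 2.20 Å at the transition state. For this breaking bond, the forecast of 1.95 Å for C4-O6 is 0.25 Å shorter than the calculated value.

B: And the oxygen's new bond?

A: The same structure shows C7-O6 at 2.37 Å, and the path ends with C7-O6 at 1.42 Å at the product end of the path. The blind forecast of 2.05 Å for C7-O6 at the transition state is 0.32 Å shorter than the calculated value.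

B: What about nitrogen in that structure?

A: The amino group stands with C4-N9 at 1.69 Å and C7-N9 at 1.76 Å.

B: Lengths alone do not tell me how far each bond has gone. What do the bond orders say?

A: A word on definitions: the charges are IAO charges and the bond orders are of Wiberg's kind, in the IAO basis. On the oxygen side, C4-O6 has covered 83% of the way to its product bond order at the transition state, while C7-O6 has covered 7% of the way to its product bond order. On the nitrogen side, C4-N9 has covered 65% of the way to its product bond order, and C7-N9 has covered 46% of the way to its product bond order.

B: Does the oxygen carry charge while it is between the carbons?

A: The charges come out as -0.34 e on O6 at the reactant end of the path and -0.70 e on O6 at the transition state.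

B: And the four bonds as a set?

A: Here the four forming and breaking bonds have made 50% of their change in bond order on average. As to where the saddle point lies on the path, the blind forecast that the transition state would be central holds: the transition state is central.

B: Now the height. From where is it counted?

A: The convention is this: barriers are counted from the minimum at the reactant end of the path; unless something else is named they are given in electronic energy, in the gas phase, at B3LYP-D3(BJ)/def2-SVP. The exchange costs a barrier of 86.7 kcal/mol in electronic energy above the minimum at the reactant end of the path at B3LYP-D3(BJ)/def2-SVP in the gas phase. On that height, the blind forecast of 55.0 kcal/mol for the barrier in electronic energy above the minimum at the reactant end of the path at B3LYP-D3(BJ)/def2-SVP in the gas phase lies 31.7 kcal/mol under the calculated value.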